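`Oc1ccc([C@H:7]2[CH:9]=[CH:1][CH2:6]2)cc1>>Oc1ccc(/[CH:7]=[CH:9]/[CH:1]=[CH2:6])cc1`

`c1ccc(C[C@H:7]2[CH:9]=[CH:1][CH2:6]2)cc1>>c1ccc(C/[CH:7]=[CH:9]/[CH:1]=[CH2:6])cc1`

Each of the two reactions drawn here, read from left to right, is an electrocyclic ring opening of a cyclobutene.

One change separates the two drawings: the group on C7. The 4-hydroxyphenyl member has a phenyl ring bonded straight to C7, with a hydroxyl group para to that attachment. The benzyl member has a methylene link between C7 and an unsubstituted phenyl ring. Each reactant is a cyclobutene with one substituent on its ring. Going round that ring in both members: C7 bears the group and one hydrogen, C9 and C1 share the double bond, and C6 is the ring methylene, bonded to C1 and C7. The reaction is the same in both: C7-C6 breaks, C7-C9 rises to a double bond, C1-C6 rises to a double bond, and C9-C1 drops to a single bond. The changed group sits directly on an atom that loses a bond: C7 is one end of C7-C6. C7 is the drawn stereocentre of each reactant and a plain alkene carbon in each product. Each product is an open-chain diene running C7, C9, C1, C6, drawn trans at C7-C9, with C6 as the terminal methylene.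

Both members' barriers are counted from the reactant at its lowest located minimum; two barriers that lie 1.0 kcal/mol or less apart count as too close to call; the level and the medium stay the same throughout: B3LYP-D3(BJ)/def2-SVP, in the gas phase; no structure is optimised anew for the other kind of energy: geometries and harmonic frequencies are those of B3LYP-D3(BJ)/def2-SVP; for the free energies every molecule counts as an ideal gas at 1 atm and 298.15 K.

In electronic energy the barrier is 26.5 kcal/mol for the 4-hydroxyphenyl member and 33.4 kcal/mol for the benzyl member; the gap is 6.9 kcal/mol, and the lower barrier is the 4-hydroxyphenyl member's.

The 4-hydroxyphenyl member's barrier stands at 25.2 kcal/mol and the benzyl member's at 31.1 kcal/mol in free energy: the two lie 5.9 kcal/mol apart, and the 4-hydroxyphenyl member has the lower barrier.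

The barriers move by -1.3 kcal/mol for the 4-hydroxyphenyl member and by -2.3 kcal/mol for the benzyl member between electronic energy and free energy: the gap (the benzyl member's barrier less the 4-hydroxyphenyl member's) goes from +6.9 kcal/mol to +5.9 kcal/mol and so moves by 1.0 kcal/mol.

Across 177 counted pairs of 120 reactions in this class, a single barrier moves by a median of 1.7 kcal/mol, the gap of a pair by a median of 0.4 kcal/mol, signs left aside; eight of ten gaps stay within 0.7 kcal/mol; among the 110 pairs with a called gap in electronic energy the order is the same in free energy for 100, the other way round for none and too close to call for 10; the count takes in this pair too.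

When a further pair of the class is taken up, carry the gap over from electronic energy to free energy unchanged and allow 0.7 kcal/mol, which covers eight cases of ten; a barrier by itself moves by 1.7 kcal/mol in the median, at least twice as far as a gap (0.4 kcal/mol); these numbers are on the change of the kind of energy alone, not on how true the harmonic treatment is.

This pair's own move of the gap, 1.0 kcal/mol, lies beyond the 0.7 kcal/mol that covers eight cases of ten; the order of the two holds, with the 4-hydroxyphenyl member the lower in electronic energy as in free energy.

How often such an estimate holds was counted on some computed cases of the class; for further cases it may hold less often.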